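In `[H]/N=[C:6](/C)[O:5]C.C=[CH:1]N>>C[OH:5].[H]/N=[C:6](/C)[C:1](=C)N`, the reacting carbon C6 of the methyl imidate carries a methyl group, a double bond to a nitrogen bearing one hydrogen, and O5, which itself bears a second methyl group; the reacting carbon C1 of aminoethene carries an amino group, H1 and a double bond to a methylene end. In this step a carbon-carbon bond forms, a hydrogen-oxygen bond forms, a carbon-hydrogen bond breaks and a carbon-oxygen bond breaks; the steps of its class, steps that start from two molecules, taken from a public data set and computed anew, all share this pattern of bonds between the same elements. For the class it counts which bonds change and which of them share an atom, nothing else in the molecules; no member has more than 10 non-hydrogen atoms. All four species are neutral and acyclic as drawn. Two bonds break: C6-O5 in the imidate and C1-H1 in aminoethene. Two bonds form: C6-C1 between the two molecules, and O5-H1, which places H1 on oxygen. At the saddle point the reacting atoms C6, C1, H1 and O5 form a ring of four atoms. The new C6-C1 bond links the two carbon frameworks in `[H]/N=[C:6](/C)[C:1](=C)N`, where C6 bears C1 in the position that O5 held and C1 bears C6 in the position that H1 held. The new O5-H1 bond gives methanol, `CO`. Electronic energies in the gas phase, barriers from the separated molecules; both levels on geometries from B3LYP-D3(BJ)/def2-SVP. 72.6 kcal/mol at B3LYP-D3(BJ)/def2-SVP, 82.1 kcal/mol at ωB97M-V/def2-TZVP: this step's barrier moves by +9.5 kcal/mol between the two. Its class, 72 steps computed alike, has a median of +6.3 kcal/mol for that change, with eight of ten from +4.5 kcal/mol to +8.4 kcal/mol: this step lies over the upper end of that span. Take the barrier at B3LYP-D3(BJ)/def2-SVP of a next step computed alike and add the median of its class; the barrier at ωB97M-V/def2-TZVP should lie within 2.1 kcal/mol of that: it held in eight of ten or more of these steps. If nothing is added, this step's barrier at B3LYP-D3(BJ)/def2-SVP is 9.5 kcal/mol off the one at ωB97M-V/def2-TZVP; the class's median added gives a sum of 78.9 kcal/mol, 3.2 kcal/mol away: outside the allowance. This step is one of the 72 steps counted.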